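What sits at the reacting atoms? In `Br[C:2]([CH:8]=[C:5]=[O:7])=[O:10]`, C2 carries a bromine atom and a doubly bonded O10, and its remaining bond goes to C8. C8 bears one hydrogen and is doubly bonded to C5, the ketene carbon, which is doubly bonded to O7. In `C1C[C:1](=[O:9])C1`, the molecule is cyclobutanone: C1 is its carbonyl carbon, doubly bonded to O9 and flanked by two methylene groups of the four-membered ring.

What is drawn between the two sides? The step reads `Br[C:2]([CH:8]=[C:5]=[O:7])=[O:10].C1C[C:1](=[O:9])C1>>Br[C:2]1=[CH:8][C:5](=[O:7])[O:9][C:1]2(CCC2)[O:10]1`.

As drawn, from left to right, this step is a [4+2] cycloaddition of an alpha-oxoketene with a carbonyl compound to a 1,3-dioxin-4-one.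

Which bonds are new, and which are gone? The product `Br[C:2]1=[CH:8][C:5](=[O:7])[O:9][C:1]2(CCC2)[O:10]1` has two bonds that neither reactant has: O10-C1 and C5-O9. Every bond of the reactants still joins the same two atoms, and none is gone.

Which bonds change their drawn order? C2-C8 rises to a double bond. O10-C2 drops to a single bond, as do C8-C5 and C1-O9.

What stands at these atoms in the product? The new ring is six-membered. C1 carries O9 and O10 and is the one atom shared with the four-membered ring. C2 carries bromine beside O10, and C5 is a carbonyl carbon bonded to O9.

The energies are electronic, in the gas phase; the geometries come from B3LYP-D3(BJ)/def2-SVP and stay the same at both levels; a reaction energy is the difference between the separate, relaxed molecules of the two sides.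

This step's reaction energy reads -21.2 kcal/mol at M06-2X/def2-TZVP and -19.4 kcal/mol at ωB97M-V/def2-TZVP: the reaction energy shifts by +1.8 kcal/mol.

Among the 473 steps counted for this class, shifts run from +1.2 kcal/mol to +2.5 kcal/mol in eight cases of ten, with a median of +1.9 kcal/mol; among those counted, this step lies inside that span.

As to a further step of the class, add 1.9 kcal/mol to its reaction energy at M06-2X/def2-TZVP to estimate the one at ωB97M-V/def2-TZVP, usually to within 0.7 kcal/mol (how far the span above reaches from its median); that margin is on the change of level alone.

For this step the rule yields -21.2 kcal/mol plus 1.9 kcal/mol, that is -19.3 kcal/mol; the value computed at ωB97M-V/def2-TZVP is -19.4 kcal/mol; the difference, 0.1 kcal/mol, is inside the margin.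

How often such an estimate holds was counted on some computed cases of the class; for further cases it may hold less often.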